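What could the forecaster see? It had the drawn structures and the bonds that change. It could see no energy, no length and no charge. The reaction as drawn is `[BH3-:9][NH3+:5].FC(F)[C:3](C1CC1)=[O:8]>>[BH2:9][NH2:5].FC(F)[C@H:3](C1CC1)[OH:8]`.

The step drawn here, read from left to right, is a transfer of two hydrogens from an amine borane to a carbonyl group.

Partner A is `[BH3-:9][NH3+:5]`, which bears H9, H5, N5 and B9, and partner B is `[O:8]=[C:3](C(F)F)C1CC1`, which bears C3 and O8.

What can be read off the drawing? On the left H9 stands on B9 and H5 on N5, with B9 and N5 bonded to each other. On the right the former H9 stands on C3 and the former H5 on O8. Two bonds form, H9-C3 and H5-O8, and two break, B9-H9 and H5-N5. C3 bears a difluoromethyl group and a cyclopropyl ring.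

From here on, everything is inference. The forecaster pictured the hydrogen on B9 going to C3 and the hydrogen on N5 going to O8. The forecaster reasoned that the difluoromethyl group would make C3 more electrophilic and lower the cost of hydride addition. It thought the cyclopropyl group would slightly counteract the fluorines. The barrier was expected to come out somewhat below that of an ordinary dialkyl ketone. The forecaster argued that B9-H9 should be stretched beyond its normal length but remain unbroken. H5-O8 was expected to lag and to be the longer of the two. The forecaster reasoned that the hydride would be partly across and the proton less so; it concluded that the transition state would be central.

Each of those claims needs a number, and the first thing to establish is whether a saddle point exists between the two ends. A search along the path yields a structure with a single imaginary frequency of 612i cm-1.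

How high does it stand? Before any height can be named, the convention has to be fixed: energies are given in electronic energy at ωB97M-V/def2-TZVP//B3LYP-D3(BJ)/def2-SVP in the gas phase, unless something else is named, and a barrier is counted from the complex of the two partners. How firm is any one figure? With the saddle point and the minima on both sides kept as optimised at B3LYP-D3(BJ)/def2-SVP, the barrier in electronic energy above the complex of the two partners in the gas phase comes to 8.1 kcal/mol at B3LYP-D3(BJ)/def2-SVP, 12.5 kcal/mol at B3LYP/6-31G(d), 9.6 kcal/mol at M06-2X/def2-TZVP, 11.1 kcal/mol at ωB97X-D/def2-TZVP and 11.4 kcal/mol at ωB97M-V/def2-TZVP. The blind forecast of 21.0 kcal/mol for the barrier in electronic energy above the complex of the two partners at ωB97M-V/def2-TZVP//B3LYP-D3(BJ)/def2-SVP in the gas phase came out 9.6 kcal/mol too high.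

A single height hides its parts, so what does it cost to bend the partners into place? The electronic distortion energy of partner B at B3LYP-D3(BJ)/def2-SVP in the gas phase, 16.1 kcal/mol, is smaller than that of partner A, 17.4 kcal/mol. Between the distorted pair stands an electronic interaction energy of -37.2 kcal/mol between the two distorted partners at the transition state at B3LYP-D3(BJ)/def2-SVP in the gas phase. And where does the path end? It closes with a reaction energy of -20.6 kcal/mol in electronic energy between the minima at the two ends of the path at ωB97M-V/def2-TZVP//B3LYP-D3(BJ)/def2-SVP in the gas phase.

Next come the two lengths that were guessed, beginning with the bond that has to break on boron. The path starts from B9-H9 measuring 1.23 Å at the reactant end of the path and arrives at B9-H9 measuring 1.36 Å at the transition state. The forecast of 1.40 Å for B9-H9 came out 0.04 Å too long, which counts as a hit. Two lengths frame the new bond on oxygen: H5-O8 measuring 0.97 Å at the product end of the path and H5-O8 measuring 1.41 Å at the transition state. The forecast of 1.55 Å for H5-O8 came out 0.14 Å too long.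

For the bonds and atoms from here on, by bond order is meant the Wiberg bond order in the IAO basis, by charge the IAO charge, at B3LYP-D3(BJ)/def2-SVP. What of the two bonds between the reacting atoms that are drawn apart from the four? The calculation has a C3-O8 bond order of 1.36 at the transition state and a B9-N5 bond order of 0.90.

Which pair of orbitals faces the narrower gap? The gap from the HOMO of partner B to the LUMO of partner A at B3LYP-D3(BJ)/def2-SVP, 7.5 eV, is larger than the gap from the HOMO of partner A to the LUMO of partner B at B3LYP-D3(BJ)/def2-SVP, 6.0 eV. How much charge has crossed by the saddle point? Partner A has given up 0.29 e of charge at the transition state, and partner B has taken up 0.29 e of charge at the transition state.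

The last question is how far each bond has come. B9-H9 stands at 47% of its change in bond order at the transition state, and H9-C3 stands at 43% of its change in bond order. H5-O8 stands at 28% of its change in bond order, and H5-N5 stands at 27% of its change in bond order. On average the four forming and breaking bonds stand at 36% of their change in bond order. The blind forecast that the transition state would be central does not hold: this is an early transition state.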